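Which bonds change in the step `C[C:8](=O)[N:5](C)[CH:2](C)[OH:7]>>C/[N:5]=[CH:2]\C.C[C:8](=O)[OH:7]`, and what do two kinds of calculation on one set of geometries give for its barrier within its class?

The bonds to be made and broken are these: C8-O7 forms, while N5-C8 and C2-O7 break. Its class: steps of two public data sets, computed anew, in which bonds between the same elements form, break and change their order in the same pattern.

The reactant `C[C:8](=O)[N:5](C)[CH:2](C)[OH:7]` is a single open-chain molecule, a tertiary amide, and it has no ring as drawn. N5 is the amide nitrogen and bears three carbon neighbours: the carbonyl carbon C8, a methyl group and C2. C8 bears a methyl group and a carbonyl oxygen; that oxygen carries no label and stays double-bonded to C8 on both sides of the arrow. C2 is a saturated carbon with four different neighbours: N5, O7, a methyl group and one hydrogen, and the drawing gives no configuration there. O7 is a hydroxyl oxygen, bonded to C2 and to its own hydrogen. No atom on either side of the arrow bears a formal charge, and one molecule gives two.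

No hydrogen changes its partner in this step: O7 keeps its hydrogen, and each carbon keeps the hydrogens it has. At the saddle point the reacting atoms C2, N5, C8 and O7 form a ring of four atoms, and the four sides of that ring are the four bonds that change. C2-N5 rises to a double bond in the imine `C/[CH:2]=[N:5]\C`, where C2 now bears a methyl group and a hydrogen and N5 a methyl group. The other product is acetic acid `C[C:8](=O)[OH:7]`, in which C8 now bears O7 as its hydroxyl oxygen.

Electronic energies in the gas phase, barriers from the minimum at the reactant end of the path; both levels on geometries from B3LYP-D3(BJ)/def2-SVP. At M06-2X/def2-TZVP this step's barrier is 61.7 kcal/mol, at ωB97M-V/def2-TZVP 58.2 kcal/mol: a move by -3.5 kcal/mol. Its class, 143 steps computed alike, has a median of -3.2 kcal/mol for that change, with eight of ten from -3.8 kcal/mol to -2.0 kcal/mol: this step lies inside that span. In eight of ten or more of these steps the class's median, added to the barrier at M06-2X/def2-TZVP, gave the barrier at ωB97M-V/def2-TZVP to within 1.2 kcal/mol: on a next step of the class computed alike allow for that much. On this step itself 61.7 kcal/mol with the median added gives 58.5 kcal/mol, 0.3 kcal/mol from the 58.2 kcal/mol at ωB97M-V/def2-TZVP: within that allowance; without the median added the miss is 3.5 kcal/mol; this step is itself among the 143 steps counted.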